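`COC(=O)[C@@:4]12C[C@H](NC(C)=O)[C@@H:9]([CH:5]=[CH:8]1)[O:2][C:7]2=O`

The bonds to name in this reaction are C4-C7 and C9-O2: `COC(=O)[C@@:4]12C[C@H](NC(C)=O)[C@@H:9]([CH:5]=[CH:8]1)[O:2][C:7]2=O>>COC(=O)[C:4]1=[CH:8][CH:5]=[CH:9][C@@H](NC(C)=O)C1.O=[C:7]=[O:2]`. The step drawn here, read from left to right, is a retro-Diels-Alder loss of carbon dioxide from the bicyclic adduct of a 2-pyrone and an alkene. The reactant `COC(=O)[C@@:4]12[CH:8]=[CH:5][C@@H:9]([O:2][C:7]1=O)[C@@H](NC(C)=O)C2` is a bridged bicycle with C4 and C9 as its bridgeheads, linked by three bridges. One bridge is the carbon-carbon double bond between C8 and C5, with C8 bonded to C4 and C5 bonded to C9. A second is the lactone unit, in which the carbonyl carbon C7 is bonded to C4 and the ring oxygen O2 is bonded to C9. The third consists of an unlabelled methylene carbon on C4 and an unlabelled ring carbon on C9 that bears the acetamide group. C4 also carries the methyl ester group, and C9, C5 and C8 each carry one hydrogen. The product side holds two molecules. The ring of the diene `COC(=O)[C:4]1=[CH:8][CH:5]=[CH:9][C@@H](NC(C)=O)C1` has six carbon atoms: C4, C8, C5, C9 and the two unlabelled carbons of the third bridge. The second molecule, `O=[C:7]=[O:2]`, is carbon dioxide, made up of C7, O2 and the carbonyl oxygen of the lactone. C4-C7 and C9-O2 are gone, and no bond joins two atoms that were unbonded in the reactant. C4-C8 rises to a double bond, and C5-C9 rises to a double bond. C8-C5 drops to a single bond. O2-C7 rises to a double bond. In the diene, C4 and C9 are alkene carbons, whereas both are stereocentres in the drawn reactant. The geometries come from B3LYP-D3(BJ)/def2-SVP and stay the same at both levels; each reaction energy is taken between the separate, relaxed molecules of the two sides; all energies are electronic energies in the gas phase. For this step the calculation gives a reaction energy of -8.3 kcal/mol at M06-2X/def2-TZVP and of -6.0 kcal/mol at ωB97M-V/def2-TZVP; the shift is +2.3 kcal/mol. For this class (384 counted steps), shifts run from +1.4 kcal/mol to +2.4 kcal/mol in eight cases of ten, with a median of +1.8 kcal/mol; this step, one of those counted, lies inside that span. Given a further step of the class, its reaction energy at M06-2X/def2-TZVP plus 1.8 kcal/mol stands for the one at ωB97M-V/def2-TZVP; 0.6 kcal/mol is the margin, as far as that span reaches from the median; what the margin covers is the shift's spread among the counted steps, not the error of either level. Worked on this step, -8.3 kcal/mol plus 1.8 kcal/mol makes -6.5 kcal/mol; at ωB97M-V/def2-TZVP the calculation gives -6.0 kcal/mol; the difference, 0.5 kcal/mol, is inside the margin.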